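How does this azide join this alkene, which bonds change, and where along the way does the transition state lie?

Good question, and the patient way to answer it is to start from the structures. At the reactant end of the path the atoms are bonded as drawn in the azide `[N-]=[N+]=Nc1cccc(F)c1` and the alkene `C=C(C)NC(C)=O`. Written out with labels on the reacting atoms, the step is `Fc1cccc([N:7]=[N+:4]=[N-:3])c1.CC(=O)N[C:6](C)=[CH2:5]>>CC(=O)N[C@:6]1(C)[N:7](c2cccc(F)c2)[N:4]=[N:3][CH2:5]1`. As drawn, from left to right, this step is a 1,3-dipolar cycloaddition of an azide to an alkene.

Take the azide. Its chain of three nitrogens runs N7, N4, N3: N7 carries the benzene ring with its fluorine, N4 in the middle bears the formal positive charge, and N3 at the end bears the formal negative charge. Now the alkene. C6 carries a methyl group and the amide nitrogen, and C5 is the methylene end of the double bond. On the product side, N7 is bonded to C6 and N3 to C5. Two bonds form, then: N7-C6 and N3-C5. The product holds a ring of five atoms, with C6, N7, N4, N3 and C5 in that sequence around it. C6-C5 drops to a single bond, and N7-N4 drops to a single bond as well. The methyl group and the amide nitrogen stay on C6, and the benzene ring stays on N7.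

Before we follow the path, two conventions. Energies are given in electronic energy at B3LYP-D3(BJ)/def2-SVP in the gas phase and a barrier is counted from the complex of the two partners, unless something else is named. The bond orders are of Wiberg's kind, in the IAO basis and the charges are IAO charges. The path runs in one stage.

So where on the path does the transition state lie? The transition state is reached at 37% of the stretch of the path in which the bonds change. Look there at N7-C6 and N3-C5: once 37% of the stretch of the path in which the bonds change lies behind, the electronic energy at B3LYP-D3(BJ)/def2-SVP in the gas phase has come to 20.4 kcal/mol above the complex of the two partners; N7-C6 measures 2.33 Å (bond order 0.23), N3-C5 measures 1.97 Å (0.47). Passing that saddle point costs the step a 20.4 kcal/mol barrier above the complex of the two partners, in electronic energy at B3LYP-D3(BJ)/def2-SVP in the gas phase. Beside it stands a 25.7 kcal/mol barrier above the complex of the two partners, in electronic energy at ωB97M-V/def2-TZVP//B3LYP-D3(BJ)/def2-SVP in the gas phase.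

How far have the two forming bonds come at this transition state? The two forming bonds have made 36% of their change in bond order at the transition state, on average: by that measure (under 40% early, over 60% late) it is early; where it lies on the way, in per cent of the stretch, is another measure.

Do the two new bonds change together, or one after the other? Along the path N7-C6 lags behind N3-C5. Each new bond has its own midpoint: N3-C5 reaches half of its change at 39% of the stretch of the path in which the bonds change, and N7-C6 reaches half of its change at 63% of that stretch.

Look at N7-C6 and N3-C5 once again: once 99% of the stretch of the path in which the bonds change lies behind, the electronic energy at B3LYP-D3(BJ)/def2-SVP in the gas phase has come to 4.6 kcal/mol below the complex of the two partners; N7-C6 measures 1.63 Å (bond order 0.84), N3-C5 measures 1.47 Å (1.00). From the point at 99% of that stretch the energy has 10.1 kcal/mol yet to fall to the minimum at the product end of the path. The calculation gives a reaction energy that comes to -14.7 kcal/mol between the minima at the two ends of the path, in electronic energy at B3LYP-D3(BJ)/def2-SVP in the gas phase.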